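`c12nc[n:3]cc1ncn2[C@H]1C[C@H](O)[C@@](CO)(O1)C#C.C=C[CH2:6][Br:2]`

Two bonds to track in this step, N3-C6 and C6-Br2: `c12nc[n:3]cc1ncn2[C@H]1C[C@H](O)[C@@](CO)(O1)C#C.C=C[CH2:6][Br:2]>>c1[n+:3](cc2ncn([C@@H]3O[C@](C#C)(CO)[C@H](C3)O)c2n1)[CH2:6]C=C.[Br-:2]`. N3-C6 forms and C6-Br2 breaks. In the substrate, N3 is a ring nitrogen with no substituent. C6 is the methylene carbon of the allyl bromide, bonded to Br2. In the product, N3 bears the allyl group through C6 and carries a formal positive charge, and Br2 stands alone as bromide. In kind, the step is a substitution of halide by a pyridine-type ring nitrogen.

Questions for later me: how high is the barrier of this step? Which kind of energy does that number use, and where does it go with the next kind? From where is it counted, and how far apart do the possible zeros lie?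

Convention for these notes: counting starts at the separated molecules, in gas-phase electronic energy, except where stated. OrbMol v2 (a neural network potential) supplied both energies and geometries.

The saddle point of this step carries a 29.2 kcal/mol barrier, in electronic energy, above the separate molecules. Now the kind of energy. The sum of corrections I have here goes straight to free energy, with the soft vibrations treated by Grimme's scheme. In that scheme, each vibration's entropy lies between that of a harmonic oscillator and that of a free rotor, the softer the vibration the closer to the rotor, while zero-point energy and enthalpy stay harmonic. The same saddle point then carries a 41.9 kcal/mol barrier, in free energy (298 K and 1 atm, Grimme's treatment of low modes), above the isolated molecules. As a shift, in free energy, the barrier counted from the separated molecules stands 12.7 kcal/mol higher than in electronic energy. The path was followed from a single initial conformer.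

Next, the zero. Two partners offer two places to count from: the molecules apart, or the pair held in contact. For the electronic number, the second choice gives a 32.3 kcal/mol barrier, in electronic energy, above the complex of both partners. Note the gap between the zeros: the electronic barrier is 3.1 kcal/mol higher from the two partners' complex than from the separate molecules. The free-energy counterpart is a 33.6 kcal/mol barrier, in free energy, above the complex of both partners. The potential imitates ωB97M-V/def2-TZVPD.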